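Which number is the barrier of this step, when one saddle point can be quoted in so many ways?

Look at the drawing: `C/[CH:5]=[CH:2]\[CH:6]=[CH2:3].Fc1cc(F)cc([CH:7]=[O:1])c1>>C[C@@H:5]1[CH:2]=[CH:6][CH2:3][C@H:7](c2cc(F)cc(F)c2)[O:1]1`. C5 carries a methyl group, C3 is a bare methylene end, and C7 is an aldehyde carbon joined to a phenyl ring with two fluorine atoms. Two bonds form, C3-C7 and C5-O1, and a six-membered ring closes. C7-O1 drops to a single bond, C3-C6 drops to a single bond and C2-C5 drops to a single bond, while C6-C2 rises to a double bond. As drawn, from left to right, this step is a hetero-Diels-Alder reaction of a diene with a heterodienophile.

The forecaster reasoned that a carbonyl was a reluctant partner. It reasoned that the pi bond of the carbonyl was strong and poorly polarizable. The two fluorine atoms were expected to activate the aldehyde only modestly. The forecaster expected the methyl group to cost energy once the diene reached its s-cis arrangement. The forecaster reasoned that two pi bonds would be traded for two sigma bonds. It expected less energy to be released than from a purely carbon analogue because one broken pi bond was the strong carbon-oxygen one and the aryl ring would lose its conjugation with the carbonyl.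

Before any figure, one convention: the setting, unless another is named: electronic energy, ωB97M-V/def2-TZVP//B3LYP-D3(BJ)/def2-SVP, the gas phase, with a barrier measured from the separated molecules. On that footing the calculation gives a 28.8 kcal/mol barrier at ωB97M-V/def2-TZVP//B3LYP-D3(BJ)/def2-SVP in the gas phase, in electronic energy, above the separated molecules. The blind forecast of 30.0 kcal/mol for the barrier in electronic energy above the separated molecules at ωB97M-V/def2-TZVP//B3LYP-D3(BJ)/def2-SVP in the gas phase proved 1.2 kcal/mol too high, which counts as a hit.

Now climb the ladder of energies. Next comes a 30.6 kcal/mol barrier at ωB97M-V/def2-TZVP//B3LYP-D3(BJ)/def2-SVP in the gas phase, in electronic energy with zero-point energy, above the separated molecules. After it stands a 29.7 kcal/mol barrier at ωB97M-V/def2-TZVP//B3LYP-D3(BJ)/def2-SVP in the gas phase, in enthalpy, above the separated molecules. The first free energy on the ladder is a 44.0 kcal/mol barrier at ωB97M-V/def2-TZVP//B3LYP-D3(BJ)/def2-SVP in the gas phase, in free energy (harmonic, 1 atm), above the separated molecules. Handling the low modes differently gives a 44.9 kcal/mol barrier at ωB97M-V/def2-TZVP//B3LYP-D3(BJ)/def2-SVP in the gas phase, in free energy (low modes after Grimme, 1 atm), above the separated molecules.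

A standard state is the reference concentration or pressure at which every species is counted when a free energy is quoted. Moving that reference gives a 42.1 kcal/mol barrier at ωB97M-V/def2-TZVP//B3LYP-D3(BJ)/def2-SVP in the gas phase, in free energy (harmonic, 1 M), above the separated molecules. With the low modes handled as before, the figure is a 43.0 kcal/mol barrier at ωB97M-V/def2-TZVP//B3LYP-D3(BJ)/def2-SVP in the gas phase, in free energy (low modes after Grimme, 1 M), above the separated molecules.

So far every barrier was counted from the separated molecules. The other zero is the complex that the two partners form. From there the climb comes out as a 31.8 kcal/mol barrier at ωB97M-V/def2-TZVP//B3LYP-D3(BJ)/def2-SVP in the gas phase, in electronic energy, above the complex of the two partners. The free-energy counterpart is a 35.7 kcal/mol barrier at ωB97M-V/def2-TZVP//B3LYP-D3(BJ)/def2-SVP in the gas phase, in free energy (harmonic, 1 atm), above the complex of the two partners.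

How far apart do the two zeros lie? Counted from the complex of the two partners the barrier in electronic energy at B3LYP-D3(BJ)/def2-SVP in the gas phase is 4.5 kcal/mol higher than counted from the separated molecules. The depth of the complex is no sharp number here: in a double-zeta basis close partners borrow each other's basis functions, and that lowers both the complex and the transition state by a few kcal/mol against the separated molecules.

Where does the step lead? The path ends in a -25.3 kcal/mol reaction energy at ωB97M-V/def2-TZVP//B3LYP-D3(BJ)/def2-SVP in the gas phase, in electronic energy, between the minima at the two ends of the path. The same path shows a -20.6 kcal/mol reaction energy at B3LYP-D3(BJ)/def2-SVP in the gas phase, in electronic energy, between the minima at the two ends of the path. The step also carries a -28.3 kcal/mol reaction energy at ωB97M-V/def2-TZVP//B3LYP-D3(BJ)/def2-SVP in the gas phase, in electronic energy, between the separate, relaxed molecules of the two sides. The blind forecast of -17.0 kcal/mol for the reaction energy in electronic energy between the separate, relaxed molecules of the two sides at ωB97M-V/def2-TZVP//B3LYP-D3(BJ)/def2-SVP in the gas phase proved 11.3 kcal/mol too high. The transition state computed for this step is the exo one; the endo one lies lower in energy.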